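`c1c(COc2c3c(c[n:5]cc3)ccc2)c2nonc2cc1.[CH2:6]([Br:3])c1ccc(F)cc1`

Two bonds concern us on this board: N5-C6 has to be made and C6-Br3 has to be broken, in `c1c(COc2c3c(c[n:5]cc3)ccc2)c2nonc2cc1.[CH2:6]([Br:3])c1ccc(F)cc1>>c1ccc(COc2cccc3c2cc[n+:5]([CH2:6]c2ccc(F)cc2)c3)c2c1non2.[Br-:3]`. Let us read the drawing. In the substrate, N5 is a ring nitrogen with two ring neighbours and nothing else on it, and the side chain with its ether oxygen stands on the other ring of the fused pair. In the fluorobenzyl bromide, C6 is a methylene carbon between the fluorinated ring and Br3. In the product, N5 carries a formal positive charge and is bonded to C6, and Br3 stands alone as bromide.

As drawn, the step is an SN2 attack on an alkyl halide by a pyridine-type nitrogen.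

One saddle point lies between these pictures, and several numbers can be quoted for it. How high is it in electronic energy? What does the move to free energy do? And from which zero do we count?

We fix our convention: the measure is gas-phase electronic energy, from the separate molecules, save where noted. Both energies and geometries were produced by OrbMol v2, which is a neural network potential. For our step the calculation gives a barrier of 22.7 kcal/mol, in electronic energy, above the separated molecules. The barrier is that of a single starting conformer.

Now let us leave the bare electronic energy and go to free energy. The treatment of low modes after Grimme gives each vibration an entropy between that of a harmonic oscillator and that of a free rotor, nearer the rotor the softer the vibration, while zero-point energy and enthalpy stay harmonic. Here, in free energy (Grimme's treatment of low modes, 1 atm and 298 K), the barrier counted from the separate molecules is 14.3 kcal/mol higher than in electronic energy. The saddle point then carries a barrier of 37.0 kcal/mol, in free energy, above the separate molecules.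

That leaves the zero. We can take the two molecules apart from each other, or as the pair they form on the reactant side of the saddle point. Counting from the complex of the two partners instead of the separate molecules puts 5.1 kcal/mol on the electronic barrier. The number in that count is a barrier of 27.8 kcal/mol, in electronic energy, above the two partners' complex. Its free-energy companion is a barrier of 29.5 kcal/mol, in free energy, above the partners' complex. The potential was trained to match ωB97M-V with def2-TZVPD.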